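Read from the structures as drawn, the step is `C/[N:5]=[CH:2]/[CH:4]=[C:9](/c1cccc([N+](=O)[O-])c1)[O:7][C:1](C)=O>>C[N:5](/[CH:2]=[CH:4]\[C:9](c1cccc([N+](=O)[O-])c1)=[O:7])[C:1](C)=O`. As drawn, from left to right, this step is a 1,5-shift of an acyl group from oxygen to nitrogen.

In the reactant, the two atoms between which the acetyl group passes stand at the ends of an open chain. N5, the imine nitrogen, bears a methyl group and is doubly bonded to C2, which bears one hydrogen. C2 is joined to C4, which also bears one hydrogen and is doubly bonded to C9. C9 carries a phenyl ring with a nitro group in the meta position, and it also carries O7, the enol oxygen. O7 is bonded to C1, the carbonyl carbon of the acetyl group. C1 bears a methyl group and a carbonyl oxygen, and both stay on it from reactant to product. The chain from O7 through C9, C4 and C2 to N5 holds five atoms.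

Between the two structures, N5-C1 forms and O7-C1 breaks. C2-C4 rises to a double bond, and C9-O7 rises to a double bond. N5-C2 drops to a single bond, and C4-C9 drops to a single bond. The phenyl ring and the nitro group appear in the same form on both sides of the arrow. New in the product are an amide at N5, which now bears the acetyl group beside its methyl group, and a ketone at C9, next to the phenyl ring.

Electronic energies in the gas phase, barriers from the reactant at its lowest located minimum; both levels on geometries from B3LYP-D3(BJ)/def2-SVP. 11.1 kcal/mol at M06-2X/def2-TZVP, 10.6 kcal/mol at ωB97M-V/def2-TZVP: this step's barrier moves by -0.5 kcal/mol between the two. Eight of ten of the 64 steps of its class computed alike show a move between -1.8 kcal/mol and -0.5 kcal/mol, with a median of -0.8 kcal/mol: this step lies at the upper edge of that span. In eight of ten or more of these steps the class's median, added to the barrier at M06-2X/def2-TZVP, gave the barrier at ωB97M-V/def2-TZVP to within 1.0 kcal/mol: on a next step of the class computed alike allow for that much. This step's own sum, 10.3 kcal/mol, misses its barrier at ωB97M-V/def2-TZVP by 0.3 kcal/mol: within the allowance.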